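Start with the groups on and next to the reacting atoms in `COC[C:3](=[O:5])/[CH:2]=[C:8](/C)[O:4][SiH:9](C)C>>COC/[C:3]([O:5][SiH:9](C)C)=[CH:2]/[C:8](C)=[O:4]`. As drawn, from left to right, this step is a 1,5-shift of a silyl group between the two oxygens of a silyl enol ether of a 1,3-dicarbonyl compound. In the reactant, C3 is a ketone carbon: O5 is its carbonyl oxygen, a methoxymethyl group stands on one side of it, and C2 stands on the other. The methoxy oxygen of that group is one carbon removed from C3, and none of its bonds changes in this step. C2 bears one hydrogen and is joined by a double bond to C8. C8 carries a methyl group and O4, and O4 is bonded to Si9. The silicon bears two methyl groups and one hydrogen besides O4. Read along the labelled atoms, the chain runs O5, C3, C2, C8, O4, with Si9 on O4 at one end and the carbonyl oxygen O5 at the other.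

Two bonds at silicon change in this step. O5-Si9 forms, a new bond from the carbonyl oxygen to the silicon. O4-Si9 breaks. Along the chain, four bonds change their order as drawn. C3-C2 rises to a double bond, and C8-O4 rises to a double bond. O5-C3 drops to a single bond, and C2-C8 drops to a single bond. The product has a dimethylsilyl group on O5, and C3 now bears that oxygen, the methoxymethyl group and a double bond to C2. C8 is a ketone carbon, with O4 as its carbonyl oxygen and its methyl group beside it.

The geometries come from B3LYP-D3(BJ)/def2-SVP; the barriers, electronic energies in the gas phase, count from the reactant at its lowest located minimum. This step's barrier reads 8.1 kcal/mol at M06-2X/def2-TZVP and 6.7 kcal/mol at ωB97M-V/def2-TZVP, a move by -1.4 kcal/mol. In its class, 49 steps computed alike, the same change comes to -1.4 kcal/mol in the median and to between -1.9 kcal/mol and -0.8 kcal/mol in eight of ten: this step lies inside that span. What to allow for on a next step of this class computed alike: 0.6 kcal/mol around the barrier at M06-2X/def2-TZVP with the class's median added, as in eight of ten or more of these steps. Tried on this step: 6.7 kcal/mol expected, 6.7 kcal/mol found at ωB97M-V/def2-TZVP: off by 0.0 kcal/mol, inside the allowance.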